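`Clc1ccc([C:2]#[N+:9][S-:8])cc1.CO[C:1]#[CH:5]>>CO[c:1]1[s:8][n:9][c:2](-c2ccc(Cl)cc2)[cH:5]1`

`Clc1ccc([C:2]#[N+:9][S-:8])cc1.C[C:1]#[CH:5]>>C[c:1]1[s:8][n:9][c:2](-c2ccc(Cl)cc2)[cH:5]1`

One class holds both reactions shown: taken from left to right as drawn, either one is a 1,3-dipolar cycloaddition of a nitrile sulfide to an alkyne. The methoxy member and the methyl member have the same nitrile sulfide on the left-hand side: a chain of C2, N9 and S8, with a para-chlorophenyl group on C2, a triple bond C2-N9, a formal positive charge on N9 and a formal negative charge on S8. Beside it stands a terminal alkyne, its C1 and C5 joined by a triple bond and C5 bearing hydrogen. The right-hand side of each reaction is one molecule built on a five-membered ring. That ring runs from S8 through N9, C2, C5 and C1 back to S8. In both members, C2-C5 forms and S8-C1 forms. Both triple bonds of the left-hand side are gone, and the atoms they joined remain neighbours in the ring, which carries no formal charges. The one group that changes is the substituent on C1: a methoxy group, bonded through its oxygen, in the methoxy member, and a methyl group in the methyl member. C1 is an atom whose bonds change. The group sits directly on it on both sides: on an alkyne carbon on the left-hand side, and on the ring carbon bonded to S8 and C5 on the right-hand side.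

A reaction energy is, for both members, the difference between the separate, relaxed molecules of the two sides, left-hand side subtracted from right-hand side; two reaction energies within 1.0 kcal/mol of each other are too close to call; otherwise the more negative one is named as the lower; the reaction energies compared are electronic ones, from the single level B3LYP-D3(BJ)/def2-SVP; reactants and products keep their gas-phase structures, and the solvent model is applied to these in a single-point calculation. In the gas phase, -87.2 kcal/mol is computed as the reaction energy of the methoxy member, -79.8 kcal/mol as that of the methyl member: a difference of 7.4 kcal/mol, and the methoxy member lies lower. For the reaction energy in a conductor-like polarizable continuum model of acetonitrile the calculation returns -84.1 kcal/mol for the methoxy member and -76.7 kcal/mol for the methyl member; the methoxy member's reaction energy is the lower of the two, by 7.4 kcal/mol. Subtracting the methoxy member's reaction energy from the methyl member's gives the energy of a formal exchange: the methyl member's reaction forwards, the methoxy member's backwards. As the medium changes, the methoxy member's reaction energy shifts by +3.1 kcal/mol, the methyl member's by +3.1 kcal/mol: the difference stays at +7.4 kcal/mol, the same to the tenth. Within the class (363 counted pairs from 281 reactions), a reaction energy shifts by 3.5 kcal/mol in the median, a difference by 0.4 kcal/mol (sizes only); eight in ten differences change by 1.0 kcal/mol at most; of 186 pairs with a lower member in the gas phase, that member is still the lower in the conductor-like model of acetonitrile in 168, the other one in 6, and the call is too close in 12; that count includes this pair. On a further pair from this class, take the difference in the conductor-like model of acetonitrile to be its value in the gas phase: within 1.0 kcal/mol of that value eight times out of ten; the ranking is kept in 168 of 186 ranked pairs; one reaction energy alone shifts by 3.5 kcal/mol in the median, at least double the 0.4 kcal/mol of a difference; what is measured is the change of medium, not the error of the continuum model. In this pair the difference is the same to the tenth at both settings, within the rule's 1.0 kcal/mol; the methoxy member stays the lower member, in the gas phase and in the conductor-like model of acetonitrile.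

How often such an estimate holds was counted on some computed cases of the class; for further cases it may hold less often.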